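Start with what the forecaster could see: two drawn molecules, the product, the list of bonds that change, and the kind of energy that was asked for. What could it not see? Any number from the calculation. You are in the same position for the next few minutes, so look at the drawing with me.

To fix the names, partner A is `[CH2:7]=[CH:6][C:4](=[CH2:5])C=O`, which bears C4, C5, C6 and C7, and partner B is `[O:8]=[CH:3]C1CC1`, which bears C3 and O8. The whole change is `O=C[C:4]([CH:6]=[CH2:7])=[CH2:5].C1CC1[CH:3]=[O:8]>>O=C[C:4]1=[CH:6][CH2:7][O:8][C@@H:3](C2CC2)[CH2:5]1`. In partner A, C5 and C7 are the two methylene ends of a four-carbon chain, and C4 carries a formyl group. In partner B, C3 is the carbon of an aldehyde group and bears a cyclopropyl ring. What has to happen? C5-C3 forms and C7-O8 forms, so a six-membered ring with one oxygen atom closes. Inside that ring C4-C6 rises to a double bond, while C5-C4, C6-C7 and C3-O8 each drop to a single bond.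

Now the reasoning from the drawing alone. The forecaster judged that the formyl group would leave partner A short of electrons, and it thought that the aldehyde of partner B would be short of them too. The forecaster reasoned that two such partners would have no push toward each other. It expected the aldehyde to be a sluggish two-atom component without help from an acid, so the barrier should stand above that of a matched all-carbon pair. The forecaster thought the cyclopropyl ring would do hardly anything to that barrier. On the geometry, the forecaster argued that the carbon end of the aldehyde would be the more reactive end, and it expected the oxygen end to engage only weakly. The carbon-carbon contact should therefore be the tighter of the two, and the carbon-oxygen contact was expected to be clearly longer. Averaged over both contacts, the forecaster pictured a saddle point that would lie midway along the path.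

That is the forecast; from here on we take the computed structure item by item. Which contact do you look at to begin with? Take the carbon-carbon one: the optimised saddle point has C5-C3 measuring 2.09 Å at the transition state. On that distance, the forecast of 2.05 Å for C5-C3 was 0.04 Å too short, which counts as a hit. The other contact of the ring shows up as C7-O8 measuring 2.00 Å. The forecast of 2.45 Å for C7-O8 was 0.45 Å too long.

How high is the climb? You need a convention before any energy makes sense: unless something else is named, an energy here is an electronic energy at ωB97M-V/def2-TZVP on geometries from B3LYP-D3(BJ)/def2-SVP in the gas phase, and a barrier is counted from the separated molecules. With that settled, the calculation finds a barrier of 28.5 kcal/mol in electronic energy above the separated molecules at ωB97M-V/def2-TZVP//B3LYP-D3(BJ)/def2-SVP in the gas phase. As for the height, the blind forecast of 28.0 kcal/mol for the barrier in electronic energy above the separated molecules at ωB97M-V/def2-TZVP//B3LYP-D3(BJ)/def2-SVP in the gas phase was 0.5 kcal/mol too low, which counts as a hit.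

One question is left: where along the path does the saddle point sit? For that you need a yardstick, and here charges are IAO charges and bond orders are Wiberg bond orders in the IAO basis, at B3LYP-D3(BJ)/def2-SVP. By that yardstick, C5-C3 has covered 43% of the way to its product bond order at the transition state, and C7-O8 has covered 38% of the way to its product bond order. In the mean, the two forming bonds have made 40% of their change in bond order on average. Concerning the position, the blind forecast that the transition state would be central holds: the transition state is central. This step's numbers are for its exo transition state.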